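`[CH2:8]=[CH:5][CH:3]=[CH2:1].NC(=O)[CH:6]=[CH2:2]>>NC(=O)[C@@H:6]1[CH2:1][CH:3]=[CH:5][CH2:8][CH2:2]1`

`[CH2:8]=[CH:5][CH:3]=[CH2:1].O=C[CH:6]=[CH2:2]>>O=C[C@@H:6]1[CH2:1][CH:3]=[CH:5][CH2:8][CH2:2]1`

Each of the two reactions drawn here, read from left to right, is a Diels-Alder reaction.

The one change between the two drawings sits on the alkene partner: the carbamoyl member carries a carbamoyl group on C6, where the formyl member carries a formyl group. In the carbamoyl member that partner is acrylamide, in the formyl member acrolein; each has a terminal double bond between C2 and C6, with its carbonyl group attached at C6. The other molecule is butadiene in both members, a four-carbon chain running C1, C3, C5, C8. In each reaction two bonds form, C8-C2 and C1-C6. Nothing breaks outright: C8-C5, C3-C1 and C2-C6 each drop to a single bond, and C5-C3 rises to a double bond. The changed group sits directly on C6, a reacting atom that takes on a new bond. Each product is a cyclohexene, a six-membered ring with its double bond between C3 and C5 and the group on C6: an amide for the carbamoyl member, an aldehyde for the formyl member.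

The numbers compared are electronic energies at B3LYP-D3(BJ)/def2-SVP; the geometries come from the gas phase for both media; no lower barrier is named where the two lie within 1.0 kcal/mol; a barrier means, for both members, the height above the separated molecules. The barriers in the gas phase are 11.0 kcal/mol for the carbamoyl member and 10.6 kcal/mol for the formyl member, a gap of 0.4 kcal/mol: too close to call. In a conductor-like polarizable continuum model of acetonitrile, the carbamoyl member has a barrier of 12.8 kcal/mol and the formyl member one of 11.4 kcal/mol, a gap of 1.4 kcal/mol with the formyl member as the lower. The carbamoyl member's barrier moves by +1.8 kcal/mol from the gas phase to the conductor-like model of acetonitrile, the formyl member's by +0.8 kcal/mol: the gap (the formyl member's barrier less the carbamoyl member's) goes from -0.4 kcal/mol to -1.4 kcal/mol and so moves by 1.0 kcal/mol. With 3,459 pairs of 3,704 reactions of this class counted, the sizes of the moves have these medians: 0.8 kcal/mol for a barrier, 0.4 kcal/mol for a gap; for eight of ten gaps the move is 1.0 kcal/mol or less; 2,014 of the pairs have a gap that is called in the gas phase: in the conductor-like model of acetonitrile the order is kept in 1,714 of these, turned round in 3 and too close to call in 297; the count holds this pair too. Where a further pair of the class comes in, the estimate of the gap in the conductor-like model of acetonitrile is the gap in the gas phase, to within 1.0 kcal/mol in eight cases of ten; a single barrier is another matter: its median move, 0.8 kcal/mol, is at least twice the gap's, 0.4 kcal/mol; none of these numbers says how accurate the continuum model is. Worked on this pair: a move of 1.0 kcal/mol, within the 1.0 kcal/mol that eight of ten keep; and an order that cannot be called in the gas phase is called in the conductor-like model of acetonitrile: the lower barrier is the formyl member's.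

How often such an estimate holds was counted on some computed cases of the class; for further cases it may hold less often.

For steps of this kind the more reliable ωB97M-V/def2-TZVP puts the gas-phase barrier about 7 kcal/mol higher than B3LYP-D3(BJ)/def2-SVP does.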